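What does swapping the methyl group on the alkene for a carbamoyl group do to this cycloaddition?

Let us start with the drawing, and take it slowly. Here is the carbamoyl member as a reaction: `O=C1CC[N+:8](=[CH2:7])[N-:3]1.NC(=O)[CH:6]=[CH2:2]>>NC(=O)[C@H:6]1[CH2:7][N:8]2CCC(=O)[N:3]2[CH2:2]1`. The dipole `[CH2:7]=[N+:8]1CCC(=O)[N-:3]1` serves both members, and it is a ring of five atoms with a carbonyl group beside the anionic nitrogen. That anionic nitrogen is N3, the cationic nitrogen is N8, and C7 is the methylene carbon on N8. The alkene partner is `[CH2:2]=[CH:6]C(N)=O` in the carbamoyl member and `[CH2:2]=[CH:6]C` in the methyl member. Its two carbons are C6, which bears the varied group, and the methylene end C2, which bears only its two hydrogens. In the carbamoyl member C6 carries the carbonyl carbon of the amide; in the methyl member it carries a methyl carbon. Two bonds form, C7-C6 and N3-C2, while C7-N8 drops to a single bond and C6-C2 drops to a single bond as well. So the group that changes sits directly on an atom that gains a bond. Keep these labels in mind; everything below is told by them.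

A forecaster reasoned from the structures alone that an amide conjugated with the double bond would lower the alkene's empty orbital and bring it closer to the dipole's filled orbital. The forecaster thought that a methyl group would do little for that empty orbital. The forecaster expected the carbamoyl member to have the lower barrier and guessed a size for the gap.

For the numbers that come next, unless the sentence names something else, read every energy as electronic energy at ωB97M-V/def2-TZVP on geometries from B3LYP-D3(BJ)/def2-SVP in the gas phase and every barrier as measured from the separated molecules. On the order of the two members, the blind forecast that the carbamoyl member would have the lower barrier holds: the barrier in electronic energy above the separated molecules at ωB97M-V/def2-TZVP//B3LYP-D3(BJ)/def2-SVP in the gas phase for the carbamoyl member, 3.0 kcal/mol, is lower than that for the methyl member, 12.6 kcal/mol. Set side by side, the barrier in electronic energy above the separated molecules at ωB97M-V/def2-TZVP//B3LYP-D3(BJ)/def2-SVP in the gas phase of the carbamoyl member lies 9.6 kcal/mol below that of the methyl member. The blind forecast of 4.0 kcal/mol for the gap by which the carbamoyl member would lie below the other, both barriers taken in electronic energy above the separated molecules at ωB97M-V/def2-TZVP//B3LYP-D3(BJ)/def2-SVP in the gas phase, came out 5.6 kcal/mol too small.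

Now take each member's transition state, one bond at a time. By bond order is meant the Wiberg bond order in the IAO basis, at B3LYP-D3(BJ)/def2-SVP. The varied group stands on C6, and C7-C6 is the bond that reaches that atom from the dipole. The share of its change in bond order that C7-C6 has made at the transition state of the carbamoyl member, 34%, is smaller than that at the transition state of the methyl member, 41%. Next comes the other forming bond, at the methylene end of the alkene. The share of its change in bond order that N3-C2 has made at the transition state of the carbamoyl member, 40%, is larger than that at the transition state of the methyl member, 31%. Seen over the two bonds, the two members are about the same in the mean share of their change in bond order that the two forming bonds have made and the synchronicity, all at the transition state. As for the position on the path, the transition state is early in both members. The optimised structures also have shape words of their own: endo for the carbamoyl member, with the carbonyl of its carbamoyl group s-cis to the reacting C6-C2 double bond, and endo for the methyl member.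

Where does the step end? The carbamoyl member gives `NC(=O)[C@H:6]1[CH2:7][N:8]2CCC(=O)[N:3]2[CH2:2]1` and the methyl member gives `C[C@@H:6]1[CH2:7][N:8]2CCC(=O)[N:3]2[CH2:2]1`, each with its group still on C6. For the energy of the whole step, the reaction energy in electronic energy between the separate, relaxed molecules of the two sides at ωB97M-V/def2-TZVP//B3LYP-D3(BJ)/def2-SVP in the gas phase for the methyl member, -44.5 kcal/mol, and that for the carbamoyl member, -44.7 kcal/mol, are about the same.

One more comparison of the two barriers remains. The barrier in electronic energy above the separated molecules at B3LYP-D3(BJ)/def2-SVP in the gas phase for the methyl member, 7.9 kcal/mol, is higher than that for the carbamoyl member, -1.8 kcal/mol.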